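`O=[C:6]1[CH2:9][C:8](C(F)(F)F)=[CH:4][C@@H:3](c2ccccc2)[O:5]1`

A: The bonds in question are C9-C6 and C3-O5, in `O=[C:6]1[CH2:9][C:8](C(F)(F)F)=[CH:4][C@@H:3](c2ccccc2)[O:5]1>>O=[C:6]=[O:5].FC(F)(F)[C:8](=[CH2:9])/[CH:4]=[CH:3]\c1ccccc1`.

B: Both break, then. What else changes in the drawing?

A: C9-C8 rises to a double bond, C4-C3 rises to a double bond, O5-C6 rises to a double bond, and C8-C4 drops to a single bond. The trifluoromethyl group stays on C8 and the phenyl group stays on C3. C6 leaves with O5 and its carbonyl oxygen as carbon dioxide, `O=C=O`. C9, C8, C4 and C3 make up the diene `C=C(/C=C\c1ccccc1)C(F)(F)F`.

B: And the name of the step?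

A: As drawn, from left to right, this step is a retro-hetero-Diels-Alder loss of carbon dioxide from a 3,6-dihydro-2-pyranone to a diene.

B: One ring goes in and two molecules come out. What do we mean by the barrier of this step? How high does the saddle point stand, and counted from where? Does that height stay put when the method changes? Where does the path end?

A: We need a convention before any number. Unless something else is named, an energy here is an electronic energy at ωB97M-V/def2-TZVP on geometries from B3LYP-D3(BJ)/def2-SVP in the gas phase, and a barrier is counted from the reactant at its lowest located minimum.

B: On that footing, how high is it?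

A: Opening the ring costs a 48.1 kcal/mol barrier in electronic energy above the reactant at its lowest located minimum at ωB97M-V/def2-TZVP//B3LYP-D3(BJ)/def2-SVP in the gas phase.

B: That is one number for one saddle point. Keep the geometries and change only the method: what then?

A: With the saddle point and the minima on both sides kept as optimised at B3LYP-D3(BJ)/def2-SVP, the barrier in electronic energy above the reactant at its lowest located minimum in the gas phase comes to 39.9 kcal/mol at B3LYP-D3(BJ)/def2-SVP, 47.3 kcal/mol at M06-2X/6-311+G(d,p), 45.1 kcal/mol at ωB97X-D/6-311+G(d,p), 46.2 kcal/mol at ωB97X-D/def2-TZVP and 48.1 kcal/mol at ωB97M-V/def2-TZVP.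

B: Now take each one against the method that made the geometries.

A: Start with the first comparison: in electronic energy in the gas phase, the change from B3LYP-D3(BJ)/def2-SVP to M06-2X/6-311+G(d,p)//B3LYP-D3(BJ)/def2-SVP raises the barrier, counted from the reactant at its lowest located minimum, by 7.4 kcal/mol. Next, in electronic energy in the gas phase, the change from B3LYP-D3(BJ)/def2-SVP to ωB97X-D/6-311+G(d,p)//B3LYP-D3(BJ)/def2-SVP raises the barrier, counted from the reactant at its lowest located minimum, by 5.2 kcal/mol. Then comes the third: in electronic energy in the gas phase, the change from B3LYP-D3(BJ)/def2-SVP to ωB97X-D/def2-TZVP//B3LYP-D3(BJ)/def2-SVP raises the barrier, counted from the reactant at its lowest located minimum, by 6.3 kcal/mol.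

B: Those all refer to the isolated molecule. What does a continuum around it do?

A: There are four cases. Going from the gas phase to a conductor-like polarizable continuum model of acetonitrile at B3LYP-D3(BJ)/def2-SVP, in electronic energy, lowers the barrier, counted from the reactant at its lowest located minimum, by 1.6 kcal/mol.

B: And the other model of that medium?

A: Here, going from the gas phase to the SMD (solvation model based on density) continuum model of acetonitrile at B3LYP-D3(BJ)/def2-SVP, in electronic energy, moves the barrier, counted from the reactant at its lowest located minimum, by 0.8 kcal/mol, which counts as about the same.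

B: What about the second medium?

A: For the first model, going from the gas phase to a conductor-like polarizable continuum model of toluene at B3LYP-D3(BJ)/def2-SVP, in electronic energy, moves the barrier, counted from the reactant at its lowest located minimum, by 0.7 kcal/mol, which counts as about the same. For the other, going from the gas phase to the SMD (solvation model based on density) continuum model of toluene at B3LYP-D3(BJ)/def2-SVP, in electronic energy, moves the barrier, counted from the reactant at its lowest located minimum, by 0.3 kcal/mol, which counts as about the same.

B: Where does the step lead?

A: The path ends on a -1.7 kcal/mol reaction energy in electronic energy between the minima at the two ends of the path at B3LYP-D3(BJ)/def2-SVP in the gas phase. Its minima show a 0.3 kcal/mol reaction energy in electronic energy between the minima at the two ends of the path at ωB97M-V/def2-TZVP//B3LYP-D3(BJ)/def2-SVP in the gas phase.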